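The forecaster thought first of a ring that closes across itself. I start from the same drawing. The reactant is `C[C:8]1=[N:3]N[C:6](N)=[N:7]C1`, a ring of six atoms. It holds two carbon-nitrogen double bonds. One joins C8 and N3. The other joins C6 and N7. C8 bears a methyl group. C6 bears an amino group. A methylene group links C8 to N7 on one side, and a nitrogen with one hydrogen links N3 to C6 on the other side.

The product is `C[C:8]12C[N:7]1[C:6]1(N)N[N:3]12`. Nothing leaves and nothing comes in. C6-N3 forms. C8-N7 forms. C6-N7 drops to a single bond. C8-N3 drops to a single bond. The four reacting atoms make a ring of four atoms. On either side of it the drawing shows a ring of three atoms. I commit to that picture and go on.

Now the forecast. The forecaster reasoned that two double bonds and an easy six-membered ring would be traded for single bonds locked into small rings. It reasoned that the product should therefore lie well above the reactant in energy. From that the forecaster inferred that the saddle point should come late on the way, with the new bonds already made to a good part. The forecaster judged the closure to be electronically disfavoured as well, so the barrier was expected to be very high. On the two new bonds, the forecaster mistakenly argued that the amino group would make C6 the more electrophilic carbon, though that group is a π donor and makes C6 less electrophilic. It thought that N3 would be the better donor, which is probably mistaken too, since the guanidine nitrogen N7 should be the better one. So the forecaster expected C6-N3 to run in front, and it expected C6-N3 to be the shorter of the two distances at the saddle point. The methyl group was thought to give only a slight help to positive character at C8.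

That is all anyone can say from the drawing. Next I take the geometry. At the saddle point the calculation gives C6-N3 at 1.91 Å and C8-N7 at 1.53 Å at the transition state. I set these against the finished cage, where the calculation gives C6-N3 measuring 1.47 Å at the product end of the path and C8-N7 measuring 1.50 Å.

How far has each bond come? I need a convention for that: the bond orders are of Wiberg's kind, in the IAO basis and the charges are IAO charges, at B3LYP-D3(BJ)/def2-SVP. By that count, C6-N3 stands at 38% of its change in bond order at the transition state, and C8-N7 stands at 86% of its change in bond order. On the sequence, along the path C6-N3 lags behind C8-N7. The guess that C6-N3 would run in front and be the shorter distance at the saddle point does not hold. As for the average, the two forming bonds have made 62% of their change in bond order on average at the transition state. On the form of the path, along the path the bonds change in one stage.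

What of the two old double bonds? The calculation gives a bond order of 1.01 for C6-N7 at the transition state and a bond order of 1.04 for C8-N3.

The charges come next. For N3 the calculation gives N3 with a charge of -0.21 e at the reactant end of the path and then N3 with a charge of -0.50 e at the transition state. For C6 it gives C6 with a charge of 0.33 e at the reactant end of the path and then C6 with a charge of 0.45 e at the transition state.

Now the energies. One convention before any of them: unless something else is named, an energy here is an electronic energy at ωB97M-V/def2-TZVP on geometries from B3LYP-D3(BJ)/def2-SVP in the gas phase, and a barrier is counted from the minimum at the reactant end of the path. The calculation gives an 88.5 kcal/mol barrier in electronic energy above the minimum at the reactant end of the path at ωB97M-V/def2-TZVP//B3LYP-D3(BJ)/def2-SVP in the gas phase. For the whole step it gives a reaction energy of 75.9 kcal/mol in electronic energy between the minima at the two ends of the path at ωB97M-V/def2-TZVP//B3LYP-D3(BJ)/def2-SVP in the gas phase.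

I go through the verdicts one by one. On the position of the saddle point: the blind forecast that the transition state would be late holds: the transition state is late. On the height of the barrier: the blind forecast of 85.0 kcal/mol for the barrier in electronic energy above the minimum at the reactant end of the path at ωB97M-V/def2-TZVP//B3LYP-D3(BJ)/def2-SVP in the gas phase came out 3.5 kcal/mol too low. On the distance from C6 to N3: the blind forecast of 1.78 Å for C6-N3 at the transition state came out 0.13 Å too short, which counts as a hit. On the distance from C8 to N7: the forecast of 2.05 Å for C8-N7 came out 0.52 Å too long.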